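Let us put the step on the board, `O=[C:8]=[C:6](Cl)Cl.CC[C:1]#[C:4]C(=O)OC>>CC[C:1]1=[C:4](C(=O)OC)[C:6](Cl)(Cl)[C:8]1=O`, and begin with what sits on the reacting atoms.

On the left we have two molecules. C6 carries two chlorine atoms and is double-bonded to C8, and C8 carries the oxygen. In the partner, C1 and C4 are the two ends of a triple bond. C1 bears the ethyl group, and C4 bears the methyl ester group.

Now we look across the arrow. Two bonds form: C6-C4 and C8-C1. C6-C8 drops to a single bond. C1-C4, a triple bond on the left, is a double bond in the product. The four carbons C1, C4, C6 and C8 make a ring of four atoms in the drawn product, so the two chlorine atoms end up next to the ester-bearing carbon, and the oxygen ends up next to the ethyl-bearing carbon.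

The step drawn here, read from left to right, is a [2+2] cycloaddition of a ketene with an alkyne to a cyclobutenone.

The saddle point and the minima on both sides were optimised at B3LYP-D3(BJ)/def2-SVP in gas phase. We have three other levels, each a single point on those geometries. So we put our questions on the board. What does going to each of these levels do to the barrier of this step? How high is the barrier at each of them? And what is the reaction energy at each?

We fix our convention here: what follows is electronic energy at B3LYP-D3(BJ)/def2-SVP in the gas phase, with each barrier counted from the separated molecules, wherever nothing else is named.

We take the shifts one level at a time, and we start with the level that shares the basis set of the geometry's own level. With B3LYP-D3(BJ)/def2-SVP as the reference, B3LYP/def2-SVP//B3LYP-D3(BJ)/def2-SVP gives a barrier, counted from the separated molecules, that is 8.0 kcal/mol higher, in electronic energy in the gas phase.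

Next comes the level that keeps the functional and has another basis set. With B3LYP-D3(BJ)/def2-SVP as the reference, B3LYP-D3(BJ)/def2-TZVP//B3LYP-D3(BJ)/def2-SVP gives a barrier, counted from the separated molecules, that is 3.0 kcal/mol higher, in electronic energy in the gas phase.

The last level has another functional and another basis set. With B3LYP-D3(BJ)/def2-SVP as the reference, ωB97X-D/6-311+G(d,p)//B3LYP-D3(BJ)/def2-SVP gives a barrier, counted from the separated molecules, that is 5.7 kcal/mol higher, in electronic energy in the gas phase.

Now we write up the barriers themselves, in the same order of levels. The top line of our list holds a barrier of 11.7 kcal/mol in electronic energy above the separated molecules at B3LYP-D3(BJ)/def2-SVP in the gas phase. Beneath it we write a barrier of 19.7 kcal/mol in electronic energy above the separated molecules at B3LYP/def2-SVP//B3LYP-D3(BJ)/def2-SVP in the gas phase. The third line holds a barrier of 14.7 kcal/mol in electronic energy above the separated molecules at B3LYP-D3(BJ)/def2-TZVP//B3LYP-D3(BJ)/def2-SVP in the gas phase. The fourth line holds a barrier of 17.4 kcal/mol in electronic energy above the separated molecules at ωB97X-D/6-311+G(d,p)//B3LYP-D3(BJ)/def2-SVP in the gas phase.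

That leaves the two ends of the step, the separate molecules on the left and the ring on the right. We start a new list in the same order, with a reaction energy that comes to -59.8 kcal/mol in electronic energy between the separate, relaxed molecules of the two sides at B3LYP-D3(BJ)/def2-SVP in the gas phase. Under it goes a reaction energy that comes to -51.6 kcal/mol in electronic energy between the separate, relaxed molecules of the two sides at B3LYP/def2-SVP//B3LYP-D3(BJ)/def2-SVP in the gas phase. Then we add a reaction energy that comes to -52.3 kcal/mol in electronic energy between the separate, relaxed molecules of the two sides at B3LYP-D3(BJ)/def2-TZVP//B3LYP-D3(BJ)/def2-SVP in the gas phase. The list closes with a reaction energy that comes to -60.6 kcal/mol in electronic energy between the separate, relaxed molecules of the two sides at ωB97X-D/6-311+G(d,p)//B3LYP-D3(BJ)/def2-SVP in the gas phase.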